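You start with the bonds that have to be made and broken, and you name them by their atom labels. Here is the step: `COc1ccccc1[C:9]1=[CH:6][CH2:5][S:4](=O)(=O)[CH2:7]1>>COc1ccccc1[C:9]([CH:6]=[CH2:5])=[CH2:7].O=[S:4]=O`. As drawn, from left to right, this step is a cheletropic loss of sulfur dioxide from a 3-sulfolene to a diene.

What stands on the left? The reactant, `COc1ccccc1[C:9]1=[CH:6][CH2:5][S:4](=O)(=O)[CH2:7]1`, is a five-membered ring of one sulfur and four carbons. Going round it, you meet S4, C5, C6, C9 and C7, and C7 closes back onto S4. S4 carries two oxygens, each by a double bond. C5 and C7 are methylene carbons, each with two hydrogens. C6 carries one hydrogen and is joined to C9 by the double bond of the ring. C9 has no hydrogen; its third partner is a phenyl ring, and that ring has a methoxy group on the carbon next to the one bonded to C9.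

What stands on the right? Two molecules: the diene `COc1ccccc1[C:9]([CH:6]=[CH2:5])=[CH2:7]` and sulfur dioxide, `O=[S:4]=O`. Which bonds are gone? C5-S4 breaks and C7-S4 breaks, and S4 leaves with its two oxygens. Which bonds are new? C5-C6 rises to a double bond, and C9-C7 rises to a double bond. And the double bond of the ring? C6-C9 drops to a single bond. C5 and C7 are now the methylene ends of the diene, and C9 is an inner carbon of its chain.

The comparison is of electronic energies in the gas phase; a reaction energy is the difference between the separate, relaxed molecules of the two sides; both levels are run on one set of geometries, from B3LYP-D3(BJ)/def2-SVP. At B3LYP-D3(BJ)/def2-SVP this step's reaction energy is 10.9 kcal/mol; at ωB97M-V/def2-TZVP it is 19.8 kcal/mol; that is a shift of +8.9 kcal/mol. Among the 493 steps counted for this class, the median shift is +8.8 kcal/mol and eight of ten fall between +7.6 kcal/mol and +10.1 kcal/mol; this step is among those counted and lies inside that span. For a further step in this class, the reaction energy at ωB97M-V/def2-TZVP is estimated as the one at B3LYP-D3(BJ)/def2-SVP plus 8.8 kcal/mol, with a margin of 1.3 kcal/mol, as far as that span reaches from the median; that margin is on the change of level alone. This step by the rule: 10.9 kcal/mol plus 8.8 kcal/mol comes to 19.7 kcal/mol, against 19.8 kcal/mol at ωB97M-V/def2-TZVP, a gap of 0.1 kcal/mol, inside the margin.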